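Which bonds change in `[CH:6]#[N+:3][O-:5].FC(F)(F)[CH:4]=[O:2]>>FC(F)(F)[C@@H:4]1[O:5][N:3]=[CH:6][O:2]1`, and where does the barrier of this step stand in its class?

As drawn, from left to right, this step is a 1,3-dipolar cycloaddition of a nitrile oxide to a carbonyl group.

Two bonds have to be made, C6-O2 and O5-C4, and none has to be broken outright. The C6-N3 triple bond drops to a double bond, and the O2-C4 double bond drops to a single bond. The nitrile oxide is the parent one: C6 carries one hydrogen and is joined to N3, which bears the formal positive charge, and N3 is joined to O5, which bears the formal negative charge. The aldehyde is trifluoroacetaldehyde, whose carbonyl carbon C4 carries one hydrogen and the trifluoromethyl group. The product is a neutral five-membered ring, a dioxazole, in which O2 links C6 to C4 and O5 links C4 to N3. C4 is a stereocentre there, drawn as one enantiomer.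

The geometries are those optimised in the gas phase, and a solvent model enters by single-point energies on them; all barriers rest on electronic energies from B3LYP-D3(BJ)/def2-SVP; the zero of every barrier is the separated molecules. This step has a barrier of 8.6 kcal/mol in the gas phase and one of 9.5 kcal/mol in a conductor-like polarizable continuum model of toluene, and the shift is +0.9 kcal/mol. Across the 72 steps counted in this class, the same change of medium shifts the barrier by +1.5 kcal/mol in the median, and by +1.2 kcal/mol to +1.9 kcal/mol in eight of ten; this step, itself counted, lies below that span. Where a further step of this class comes in, the barrier in the gas phase plus 1.5 kcal/mol serves as the estimate of the one in the conductor-like model of toluene, the margin being 0.4 kcal/mol, the span's greatest distance from the median; the margin tells how well the one medium's barrier can stand in for the other's, nothing on the continuum model's accuracy. With this step's own numbers the rule reads 8.6 kcal/mol plus 1.5 kcal/mol, or 10.1 kcal/mol; the calculation in the conductor-like model of toluene gives 9.5 kcal/mol, and that leaves 0.6 kcal/mol, outside the margin; without the 1.5 kcal/mol of the rule the gap is 0.9 kcal/mol.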